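In `CS[CH:1]=[C:3]=O.CO[C:5](OC)=[CH2:9]>>CO[C:5]1(OC)[C:3](=O)[C@H:1](SC)[CH2:9]1`, a methylthio group sits on C1 of the ketene and two methoxy groups sit on C5 of the alkene. As drawn, from left to right, this step is a [2+2] cycloaddition of a ketene with an alkene to a cyclobutanone.

The ketene is a cumulated unit: C1 is double-bonded to C3, and C3 is double-bonded to an oxygen atom. C1 carries one hydrogen and the sulfur of the methylthio group, so a sulfur atom stands directly on a reacting carbon. C3 carries nothing beyond its oxygen. The alkene has a terminal methylene end, C9, double-bonded to C5. C9 bears two hydrogens and no other group, while C5 bears both methoxy oxygens and no hydrogen. The two ends of this double bond are therefore unlike in what they carry.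

Four carbon atoms take part in the bond changes, and two bonds form between the partners. C1-C9 forms, joining the sulfur-bearing carbon of the ketene to the methylene end. C3-C5 forms, joining the central carbon of the ketene to the carbon that holds the methoxy groups. In the same step C1-C3 drops to a single bond, and C5-C9 drops to a single bond. Of the two ways of joining these partners, the one drawn places the carbonyl carbon next to the carbon with the methoxy groups.

New in the product is a four-membered carbocycle that runs C1, C3, C5, C9 and back to C1, with the ketone at C3 and the methylthio group on the neighbouring C1. C1 is drawn as a stereocentre, the one stereocentre of the product.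

Geometries from B3LYP-D3(BJ)/def2-SVP; on them electronic energies in the gas phase, barriers from the separated molecules. This step's barrier reads 27.7 kcal/mol at B3LYP/def2-SVP and 20.1 kcal/mol at B3LYP-D3(BJ)/def2-SVP, a move by -7.6 kcal/mol. Its class, 86 steps computed alike, has a median of -6.1 kcal/mol for that change, with eight of ten from -7.0 kcal/mol to -5.3 kcal/mol: this step lies under the lower end of that span. A next step of this class computed alike: its barrier at B3LYP/def2-SVP plus the class's median, give or take 0.9 kcal/mol, is what to expect at B3LYP-D3(BJ)/def2-SVP: it held in eight of ten or more of these steps. For this step the sum did not come within the allowance: 21.6 kcal/mol, 1.5 kcal/mol from its barrier at B3LYP-D3(BJ)/def2-SVP.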